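`[CH2:6]=[S+:4][O-:1].C[C:3](C)=[CH:9]C(F)F`

The ring of reacting atoms at the saddle point has five members, O1, S4, C6, C9 and C3, and the reaction that brings them into it is drawn as `[CH2:6]=[S+:4][O-:1].C[C:3](C)=[CH:9]C(F)F>>C[C:3]1(C)[O:1][S:4][CH2:6][C@H:9]1C(F)F`.

As drawn, from left to right, this step is a 1,3-dipolar cycloaddition of a sulfine (a thiocarbonyl oxide) to an alkene.

What are the two molecules? The sulfine `[CH2:6]=[S+:4][O-:1]` is a chain of three heavy atoms. C6, a methylene end, is joined by a double bond to S4, which carries a formal positive charge; S4 is singly bonded to O1, which carries a formal negative charge. The alkene `C[C:3](C)=[CH:9]C(F)F` has its double bond between C3 and C9.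

What sits at the reacting atoms of the alkene? C3 bears two methyl groups. C9 bears one hydrogen and the difluoromethyl group, the reference group of this exo transition state.

Which bonds change? C6-C9 forms, and O1-C3 forms. C6-S4 drops to a single bond, and C9-C3 drops to a single bond.

What is new in the product? In `C[C:3]1(C)[O:1][S:4][CH2:6][C@H:9]1C(F)F` a ring holds both new bonds. S4 and O1 have lost their formal charges, C3 now bears O1 as well as its two methyl groups, and C9 is a stereocentre, bearing C6 as well as its hydrogen and the difluoromethyl group.

Measured from the separated molecules, the two barriers share one level, B3LYP-D3(BJ)/def2-SVP, which also gave geometries and harmonic frequencies; each gas counts as ideal, 1 atm, 298.15 K; in this class two molecules meet at the saddle point.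

Zero-point energy, thermal enthalpy and entropy all change on the way up; the first two changes, and minus the temperature times the third, make the electronic barrier a free energy of activation.

In free energy the barrier of this step reads 20.7 kcal/mol, in electronic energy 6.2 kcal/mol: they differ by the correction, +14.5 kcal/mol.

+13.9 kcal/mol is the entropy term by itself: where two molecules moved and turned freely, one unit does so at the saddle point, and the rest has become vibration.

+14.9 kcal/mol is the median correction over 491 of the class's steps, and +14.0 kcal/mol to +15.8 kcal/mol holds four in five of them; the step told here lies inside that range.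

For a further step of the class: its electronic barrier plus 14.9 kcal/mol, margin 0.9 kcal/mol: enough in at least four of five counted steps.

Here: 21.1 kcal/mol by the sum, 20.7 kcal/mol by the calculation: 0.4 kcal/mol apart, inside the margin. Oxidised sulfur needs a larger basis than def2-SVP. B3LYP-D3(BJ)/def2-SVP puts this step's electronic barrier too low: on the same geometries ωB97M-V/def2-TZVP gives 17.1 kcal/mol.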